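`O=[C:1]1[CH2:9][C:4](Br)=[CH:7][C@@H:8](c2ccccc2)[O:2]1`

Read the groups on the reacting atoms off the drawing, a bromine on C4, a phenyl ring on C8 and a carbonyl oxygen on C1: `O=[C:1]1[CH2:9][C:4](Br)=[CH:7][C@@H:8](c2ccccc2)[O:2]1>>O=[C:1]=[O:2].Br[C:4](=[CH2:9])/[CH:7]=[CH:8]\c1ccccc1`. As drawn, from left to right, this step is a retro-hetero-Diels-Alder loss of carbon dioxide from a 3,6-dihydro-2-pyranone to a diene.

What are you looking at in the reactant? It is a six-membered ring of five carbons and one oxygen, and you walk it as C1, C9, C4, C7, C8, O2 and back to C1. C1 is the carbonyl carbon of a cyclic ester: it bears its doubly bonded oxygen outside the ring and is joined to the ring oxygen O2 and to C9. C9 is a methylene group between C1 and C4. C4 and C7 share the one carbon-carbon double bond of the ring; C4 bears the bromine, and C7 bears one hydrogen. C8 stands between C7 and O2. It bears one hydrogen and the phenyl ring, and with its four different partners it is the one stereocentre of the reactant.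

Which bonds break? Two of them: C9-C1 and C8-O2. They lie on either side of the O2-C1 bond, so C1 and O2 leave the ring as one unit, with the carbonyl oxygen still on C1. What becomes of the bonds that remain? O2-C1 rises to a double bond, and that unit is carbon dioxide. C9-C4 rises to a double bond, C7-C8 rises to a double bond, and C4-C7 drops to a single bond. What is new in the diene? It is an open chain with a bromine-bearing C4, a methylene end at C9, and the phenyl ring on C8 standing cis to C4 across the new double bond; the stereocentre is gone.

In this class one molecule passes through the saddle point; level, geometries and harmonic frequencies: B3LYP-D3(BJ)/def2-SVP, gas phase; both barriers count from the reactant at its lowest located minimum. Added here is the change in zero-point energy, the energy that a molecule's vibrations keep even at absolute zero. The barrier goes from 36.7 kcal/mol in electronic energy to 34.1 kcal/mol with zero-point energy: by -2.6 kcal/mol. 491 reactions of the class are counted: their median correction is -2.5 kcal/mol, and four of five run from -2.8 kcal/mol to -2.1 kcal/mol. Among these reactions a correction of -2.5 kcal/mol brought the electronic barrier to the one with zero-point energy, within a margin of 0.4 kcal/mol, in at least four cases in five. Here: 36.7 kcal/mol less 2.5 kcal/mol leaves 34.2 kcal/mol, against 34.1 kcal/mol computed: 0.1 kcal/mol apart, inside the margin. B3LYP-D3(BJ)/def2-SVP puts this step's electronic barrier too low: on the same geometries ωB97M-V/def2-TZVP gives 44.8 kcal/mol.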